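`CC(C)(C)/[CH:8]=[N+:6](/C)[O-:5].N#CC[C:3]#[CH:9]`

What does exchanging the group on C8 do to the barrier and to the transition state of this ring closure?

The single change is that group: tert-butyl in one member, 3-chlorophenyl in the other. All other atoms are identical in the two reactions. The tert-butyl member is drawn as `CC(C)(C)/[CH:8]=[N+:6](/C)[O-:5].N#CC[C:3]#[CH:9]>>CC(C)(C)[C@H:8]1[N:6](C)[O:5][CH:9]=[C:3]1CC#N`, and the 3-chlorophenyl member as `C/[N+:6]([O-:5])=[CH:8]/c1cccc(Cl)c1.N#CC[C:3]#[CH:9]>>C[N:6]1[O:5][CH:9]=[C:3](CC#N)[C@H:8]1c1cccc(Cl)c1`. The reaction partner in both is `N#CC[C:3]#[CH:9]`.

Reading the drawings, C8 is double-bonded to N6, and N6 carries a positive formal charge and holds O5, which carries a negative one. C3 and C9 are the two carbons of the triple bond. C3 bears the cyanomethyl group and C9 bears a hydrogen. Two bonds form, C8-C3 and O5-C9, and they close a ring of five atoms: C8, N6, O5, C9 and C3. C8-N6 drops to a single bond, and C3-C9 is drawn triple on the left and double on the right. The varied group therefore stands directly on an atom that gains a bond, while O5 lies two bonds away from C8, through N6.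

That leaves several open questions. How high is the barrier in each member? Does the exchange reach only the new bond at C8, or also the one at O5? How far has each bond come at the transition state? Where does the step end?

Energies come in here, and unless the sentence names something else, read every energy as electronic energy at ωB97M-V/def2-TZVP on geometries from B3LYP-D3(BJ)/def2-SVP in the gas phase and every barrier as measured from the separated molecules. For the barrier itself, from the tert-butyl member to the 3-chlorophenyl member the barrier in electronic energy above the separated molecules at ωB97M-V/def2-TZVP//B3LYP-D3(BJ)/def2-SVP in the gas phase goes down by 2.4 kcal/mol, from 14.6 kcal/mol to 12.2 kcal/mol. The two members also come with barriers at the level of the geometries, and the barrier in electronic energy above the separated molecules at B3LYP-D3(BJ)/def2-SVP in the gas phase for the tert-butyl member, 9.8 kcal/mol, is higher than that for the 3-chlorophenyl member, 7.9 kcal/mol.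

Now the transition state of each member, one bond at a time. The carbon that carries the group is where to look next, and there C8-C3 at the transition state of the 3-chlorophenyl member, 2.24 Å, is shorter than that bond at the transition state of the tert-butyl member, 2.31 Å. Across the ring, at the other new bond, O5-C9 at the transition state of the tert-butyl member, 2.06 Å, is longer than that bond at the transition state of the 3-chlorophenyl member, 2.00 Å.

How far has each bond come in terms of its bond order? Here bond orders are Wiberg bond orders in the IAO basis, at B3LYP-D3(BJ)/def2-SVP. In the calculation, at the transition state of the tert-butyl member, O5-C9 and C8-C3 are about equally far along. Likewise, O5-C9 and C8-C3 are about equally far along at the transition state of the 3-chlorophenyl member. Side by side, the two members are about the same in the share of its change in bond order that C8-C3 has made and the share of its change in bond order that O5-C9 has made, all at the transition state. As for the position along the path, the transition state is early in both members.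

Each path ends in its ring product, and for these two, the reaction energy in electronic energy between the separate, relaxed molecules of the two sides at ωB97M-V/def2-TZVP//B3LYP-D3(BJ)/def2-SVP in the gas phase for the tert-butyl member, -53.2 kcal/mol, is lower than that for the 3-chlorophenyl member, -50.5 kcal/mol.

Does the O5-C9 distance at the transition state go along with the barrier?

In this pair the lower barrier in electronic energy above the separated molecules at ωB97M-V/def2-TZVP//B3LYP-D3(BJ)/def2-SVP in the gas phase goes with the shorter O5-C9 distance at the transition state.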